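Let us put the reactant on the board, `C/[C:6](=[N:1]/[NH:9]N)[CH:4](C)C`, and read what stands around the reacting atoms. C6 is the carbon of the carbon-nitrogen double bond; it bears a methyl group and the isopropyl carbon C4, which itself bears two methyl groups and one hydrogen. N1 is the doubly bonded nitrogen, and it is bonded to N9. N9 bears H9 and an amino group. On the product side we draw two molecules, `C[CH2:4]C` and `C[C-:6]=[N+:1]=[N:9]N`.

Which bonds must change between the two drawings? C4-H9 forms. C4-C6 breaks, and N9-H9 breaks. The reacting atoms C4, C6, N1, N9 and H9 make a ring of five atoms at the transition state. In the product drawing C6 carries a formal negative charge and N1 a formal positive one.

What would one say with the structures alone? The forecaster reasoned that a ring of five atoms gives the hydrogen an uncomfortable, bent transfer between its two partners. It reasoned that C4 is an ordinary alkyl carbon with no acceptor character of its own. The forecaster judged that the carbon-carbon bond to be cut is a strong one, and that the new dipole should repay its loss only poorly. The methyl groups on C4 and the amino group on N9 were expected to help a little, and the forecaster concluded that the barrier should be that of a difficult thermal fragmentation. On geometry, the forecaster argued that C4 would have to be largely detached from C6 before it could take up a hydrogen. It therefore expected a stretched carbon-carbon bond with a still long new bond to hydrogen, and it expected the cleavage to be the further along of the two.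

Now the picture at the saddle point. The calculation gives lengths of 1.34 Å for C4-H9 and 2.40 Å for C4-C6 and 1.31 Å for N9-H9 at the transition state. On the new bond to hydrogen: the forecast of 1.45 Å for C4-H9 came out 0.11 Å too long, which counts as a hit. On the carbon-carbon distance: the forecast of 2.15 Å for C4-C6 came out 0.25 Å too short.

How far has each bond changed there? A word on the measure before we use it: the charges are IAO charges and the bond orders are of Wiberg's kind, in the IAO basis, at B3LYP-D3(BJ)/def2-SVP on the data set's geometries. By that measure C4-H9 stands at 51% of its change in bond order at the transition state, and C4-C6 stands at 67% of its change in bond order. For the bond from nitrogen to hydrogen, N9-H9 stands at 52% of its change in bond order. On the two bonds at C4: the blind forecast that C4-C6 would be further along than C4-H9 at the transition state has the numbers leaning in its favour: they put C4-C6 ahead, though not by enough on every measure for a firm call. In bond orders themselves, the bond order of C4-C6 at the transition state, 0.32, is smaller than that of N9-H9, 0.43. The nitrogen-nitrogen bond is drawn single in the reactant, and the calculation finds a bond order of 1.17 for N9-N1 at the transition state. Averaging, the three forming and breaking bonds have made 57% of their change in bond order on average, and the saddle point is central.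

Where does the charge sit in this ring? The calculation puts C4 with a charge of -0.22 e at the transition state and H9 with a charge of 0.18 e.

Only now do we ask how high this is, and we fix the convention: unless something else is named, an energy here is an electronic energy at B3LYP-D3/TZVP in the gas phase, and a barrier is counted from the reactant as the data set optimised it on its own. The saddle point and the energies, at B3LYP-D3/TZVP, come from the RGD1 data set, which assigned the saddle point to this reaction with a trained classifier and reports no path followed from it at a DFT level; ours, on the data set's geometries, are the bond orders and charges, at B3LYP-D3(BJ)/def2-SVP. The calculation gives a 78.6 kcal/mol barrier in electronic energy at B3LYP-D3/TZVP in the gas phase (above the reactant as the data set optimised it on its own). On the barrier height: the blind forecast of 52.0 kcal/mol for the barrier in electronic energy at B3LYP-D3/TZVP in the gas phase (above the reactant as the data set optimised it on its own) came out 26.6 kcal/mol too low. How do the two sides compare? We get a reaction energy in electronic energy at B3LYP-D3/TZVP in the gas phase (between the molecules of the two sides, each as the data set optimised it on its own) that comes to 41.9 kcal/mol. For the way back, propane and its partner face a 36.8 kcal/mol reverse barrier in electronic energy at B3LYP-D3/TZVP in the gas phase (above the separate products, each as the data set optimised it on its own).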